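`CO/[CH:4]=[CH:9]/[CH:3]=[CH:7]/C.FC(F)(F)[CH:8]=[O:6]>>CO[C@@H:4]1[CH:9]=[CH:3][C@H:7](C)[O:6][C@H:8]1C(F)(F)F`

Of the carbonyl carbon beside the trifluoromethyl group and its oxygen neighbour, whose charge turns furthest toward negative on the way to the transition state?

As drawn, a diene with a methoxy group at one end and a methyl group at the other meets an aldehyde that bears a trifluoromethyl group. Two bonds form, C4-C8 and C7-O6, and a six-membered ring with one oxygen atom closes. The diene is `CO/[CH:4]=[CH:9]/[CH:3]=[CH:7]/C`, the aldehyde `FC(F)(F)[CH:8]=[O:6]`, the ring product `CO[C@@H:4]1[CH:9]=[CH:3][C@H:7](C)[O:6][C@H:8]1C(F)(F)F`.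

For the diene and the aldehyde, where the path begins, the two partners lie side by side in one complex.

In e, and in the order reactant end of the path, transition state, product end, the labelled atoms bear these IAO charges, at B3LYP-D3(BJ)/def2-SVP: C4 0.07, 0.05, 0.07; C9 -0.24, -0.15, -0.16; C3 -0.15, -0.16, -0.14; C7 -0.12, 0.03, 0.10; C8 0.21, 0.06, 0.03; O6 -0.32, -0.42, -0.40.

C8 is the aldehyde carbon, bonded to O6 and to the trifluoromethyl group, and on the way to the transition state C8 has become more negative by 0.15 e: the largest such shift among the labelled atoms.

C7 is the diene end that bears the methyl group and meets O6; the largest shift toward positive charge among the labelled atoms on the way to the transition state is C7's: 0.15 e.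

Most of the shift in charge on the labelled atoms is done by the transition state.

Bond by bond, the Wiberg order (IAO basis, at B3LYP-D3(BJ)/def2-SVP) at the reactant end of the path, the transition state, the product end: C4-C8 0.01, 0.42, 0.95; C7-O6 0.01, 0.37, 0.94; C9-C3 1.11, 1.46, 1.91; C4-C9 1.71, 1.33, 1.00; C3-C7 1.83, 1.39, 1.01; C8-O6 1.95, 1.43, 0.97.

C4-C8 makes up 53% of the stretching of the two forming bonds in the transition state's imaginary mode (462i cm-1): the largest share.

Reactant end of the path, transition state, product end: in that order, the sum of the Wiberg orders of the changing bonds that end at one atom: C8 (C4-C8 and C8-O6): 1.96, 1.85, 1.92, the transition state's neither the lowest nor the highest of the three by as much as 0.10; C7 (C7-O6 and C3-C7): 1.84, 1.76, 1.95, the transition state's neither the lowest nor the highest of the three by as much as 0.10.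

In the exo transition state the reacting atoms form a ring of six atoms, and for it the calculation finds a barrier of 19.7 kcal/mol in electronic energy above the separated molecules at ωB97M-V/def2-TZVP//B3LYP-D3(BJ)/def2-SVP in the gas phase.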